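Which groups sit on the reacting atoms? In the reactant `C[C@@H:7](O)[CH2:5][O:8][CH:6]=[O:1]` the carbon C7 carries a methyl group and a hydroxyl group and is bonded to the methylene carbon C5. C5 is bonded to the ester oxygen O8, and O8 to the formyl carbon C6, which bears the hydrogen H6 and the carbonyl oxygen O1.

Which bonds have to change? The product side holds `[C-:6]#[O+:1]`, `C[CH2:7]O` and `[CH2:5]=[O:8]`. C7-H6 forms. C6-H6 breaks, C7-C5 breaks and O8-C6 breaks. C5-O8 rises to a double bond, and C6-O1 rises to a triple bond. The reacting atoms C7, H6, C6, O8 and C5 make up a ring of five atoms at the transition state.

What would one expect from the drawings alone? The forecaster reasoned that a ring this small is cramped for a hydride shift, so that the angle at the migrating hydrogen would lie far from linear and the reorganisation should be costly. It reasoned that the hydroxyl and methyl groups on C7 would help only slightly. With three bonds breaking against one forming, the forecaster expected a barrier like those of unassisted fragmentations of esters. The hydrogen was expected to sit about equally between its two carbons. The forecaster thought that the cleavage of the ester carbon-oxygen bond releases a stable fragment and drives the process, so this bond should be well stretched and should be further along than the forming bond to hydrogen.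

The energies at B97-D3/def2-mSVP are enthalpies in the gas phase, each side as the set optimised it, the molecules of a side together as one complex: the energies and the saddle point come from the data set of Grambow, Pattanaik and Green, which checked that the motion of the imaginary mode fits the bonds that change and reports no path followed down from the saddle point. Ours, at B3LYP-D3(BJ)/def2-SVP on the set's geometries, are the bond orders (Wiberg, IAO basis), the IAO charges and any energy named at that level.

Where does the hydrogen sit at the saddle point? In the optimised structure C7-H6 at the transition state, 1.39 Å, and C6-H6, 1.40 Å, are about the same. On the forming bond's length: the blind forecast of 1.45 Å for C7-H6 at the transition state is 0.06 Å longer than the calculated value and counts as a hit.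

How long are the two breaking bonds of the skeleton? Next to a C7-C5 distance of 1.54 Å in the reactant and an O8-C6 distance of 1.34 Å, the saddle point shows a C7-C5 distance of 2.35 Å at the transition state and an O8-C6 distance of 1.65 Å. For the ester bond, the forecast of 2.00 Å for O8-C6 is 0.35 Å longer than the calculated value.

How far has each bond come? By the bond orders, C7-H6 has made 46% of its change in bond order, and O8-C6 has made 46% of its change in bond order. For the other two, C6-H6 has made 50% of its change in bond order, and C7-C5 has made 62% of its change in bond order. The blind forecast that O8-C6 would be further along than C7-H6 at the transition state does not hold: at the transition state, O8-C6 and C7-H6 are about equally far along.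

Where does the saddle point stand between the two sides? Here on average the four forming and breaking bonds stand at 51% of their change in bond order at the transition state, and this is a central transition state.

How high is the climb? The calculation finds a barrier above the reactant that comes to 82.0 kcal/mol. As to that height, the blind forecast of 78.0 kcal/mol for the barrier lies 4.0 kcal/mol under the calculated value.

How do the two sides compare? The computed enthalpies yield a reaction energy that comes to 29.1 kcal/mol. For the way back there remains a 52.9 kcal/mol reverse barrier above the products' complex.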